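`[H]/N=[C:2]1\[C-:4](C)[C@H:8](C)[N@@H+:5]1O`

A methyl group sits on C4 and a second methyl group on C8, a hydroxy group on N5 and an imino group on C2 in the step `[H]/N=[C:2]1\[C-:4](C)[C@H:8](C)[N@@H+:5]1O>>[H]/N=[C:2](\[C:4](C)=[CH:8]/C)[NH:5]O`. The steps of one class all share one pattern of changing bonds between the same elements; in this step a carbon-nitrogen bond breaks and a carbon-carbon single bond becomes a double bond; the members are steps that start from one molecule, taken from a public data set and computed anew. The class takes in which changing bonds share an atom and leaves out all else in a structure; in size the members go up to 10 non-hydrogen atoms. The reactant is a single four-membered ring of C2, C4, C8 and N5, with C2 bonded to C4 and to N5, and C4 bonded to C8. The ring carries two formal charges: C4 has the negative one and bears no hydrogen, while N5 has the positive one and bears one hydrogen beside its hydroxy group. C8 is the ring carbon with one hydrogen, and it stands between the charged atoms C4 and N5. The imino nitrogen, outside the ring, is doubly bonded to C2, which bears no hydrogen. In the step, N5-C8 breaks, which opens the ring, and C4-C8 rises to a double bond. The product is an open chain with no formal charge: C8 now bears a hydrogen and a methyl group at the end of that double bond, and N5, bonded to C2 alone among the carbons, bears a hydrogen and the hydroxy group. Electronic energies in the gas phase, barriers from the minimum at the reactant end of the path; both levels on geometries from B3LYP-D3(BJ)/def2-SVP. This step's barrier is 11.9 kcal/mol at B3LYP-D3(BJ)/def2-SVP and 13.9 kcal/mol at ωB97M-V/def2-TZVP: it moves by +2.0 kcal/mol. The 87 steps of its class computed alike show +2.2 kcal/mol in the median for that change, eight of ten between +0.6 kcal/mol and +4.3 kcal/mol: this step lies inside that span. What carries over to a next step computed alike is the barrier at B3LYP-D3(BJ)/def2-SVP plus the class's median, with an allowance of 2.1 kcal/mol, as an estimate of the barrier at ωB97M-V/def2-TZVP: in the class itself that held for eight of ten or more of the steps. This step's own barriers, 11.9 kcal/mol at B3LYP-D3(BJ)/def2-SVP and 13.9 kcal/mol at ωB97M-V/def2-TZVP, differ by 2.0 kcal/mol; with the median added the sum reads 14.1 kcal/mol and misses by 0.2 kcal/mol: within the allowance. This step belongs to the 87 steps counted.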